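Notes to self on this pair. Start with the drawings. The diene `Cl[C:7]1=[CH:4][CH:2]=[CH:3]C1` is common to both reactions: chlorine sits on C7, and the four carbons C7, C4, C2 and C3 run in a row, with C3 at the far end from the chlorine. The partner is an aldehyde, `C[CH:6]=[O:8]` for the methyl member and `[O:8]=[CH:6]C(F)(F)F` for the trifluoromethyl member. Two bonds form, C7-C6 and C3-O8. C4-C2 rises to a double bond, while C7-C4, C2-C3 and C6-O8 each drop to a single bond. The one change is the group on C6, and C6 is an atom that gains a bond. O8, bonded to C6, gains the other new bond and carries no group.

What does swapping the methyl group for the trifluoromethyl group do to the barrier? Which new bond responds at the transition state, and what happens to the charge on C6?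

Convention for these notes: barriers are counted from the separated molecules; unless something else is named they are given in electronic energy, in the gas phase, at ωB97M-V/def2-TZVP//B3LYP-D3(BJ)/def2-SVP. For this swap, going from the methyl member to the trifluoromethyl member lowers the barrier in electronic energy above the separated molecules at ωB97M-V/def2-TZVP//B3LYP-D3(BJ)/def2-SVP in the gas phase by 8.1 kcal/mol, from 20.5 kcal/mol to 12.4 kcal/mol. For comparison, the barrier in electronic energy above the separated molecules at B3LYP-D3(BJ)/def2-SVP in the gas phase for the trifluoromethyl member, 8.0 kcal/mol, is lower than that for the methyl member, 16.8 kcal/mol.

Now the two transition states. The reacting atoms form a ring of six atoms in each, endo in each. For what comes next, by bond order is meant the Wiberg bond order in the IAO basis, by charge the IAO charge, at B3LYP-D3(BJ)/def2-SVP. The group stands on C6. The bond to ask about now is C7-C6. The methyl member shows lengths of 2.00 Å for C7-C6 and 2.02 Å for C3-O8 at the transition state of the methyl member; the trifluoromethyl member shows lengths of 1.98 Å for C7-C6 and 2.10 Å for C3-O8 at the transition state of the trifluoromethyl member. Side by side, the two members are about the same in the C7-C6 distance, the charge on C7, the charge on C3 and the charge on O8, all at the transition state.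

Then the bond at the oxygen end. In the calculation, C3-O8 at the transition state of the trifluoromethyl member, 2.10 Å, is longer than that bond at the transition state of the methyl member, 2.02 Å. Back on C6, the atom that carries the group, the charge on C6 at the transition state of the methyl member, 0.16 e, is more positive than that at the transition state of the trifluoromethyl member, 0.10 e.

Where along the path do these structures stand? Here the transition state is central in both members. And where does the step end? Comparing the two sides, the reaction energy in electronic energy between the separate, relaxed molecules of the two sides at ωB97M-V/def2-TZVP//B3LYP-D3(BJ)/def2-SVP in the gas phase for the methyl member, -12.3 kcal/mol, is higher than that for the trifluoromethyl member, -18.5 kcal/mol.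

And the C3-O8 distance at the transition state: does it go along with the barrier in this pair?

In this pair the lower barrier in electronic energy above the separated molecules at ωB97M-V/def2-TZVP//B3LYP-D3(BJ)/def2-SVP in the gas phase goes with the longer C3-O8 distance at the transition state.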